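`C[S-:1].C[S:2][S:5]C1CC1`

A methyl group sits on S1, a second methyl group sits on S2, and a cyclopropyl ring sits on S5 in `C[S-:1].C[S:2][S:5]C1CC1>>C[S:1][S:2]C.C1CC1[S-:5]`. The cyclopropyl ring holds three carbon atoms. On the left, S1 bears the formal negative charge, and S2 and S5 are bonded to each other in a neutral disulfide. On the right, S1-S2 forms the new bond of a disulfide with a methyl group at each end. S2-S5 breaks, and S5 keeps the cyclopropyl ring and now bears the formal negative charge. Each side of the equation carries one negative charge overall.

As drawn, from left to right, this step is a thiol-disulfide exchange, in which a thiolate attacks one sulfur of a disulfide and the other sulfur leaves as a thiolate.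

This calculation treats one thiolate anion and one disulfide in a continuum model of the solvent, with no explicit solvent molecule and with no thiol or added base.

Two questions arise from the drawn structures: how high the saddle point stands above the separated molecules, and which side of the equation lies lower. For the energy of the exchange, the forecaster reasoned from the stability of the two thiolates. It reasoned that a methyl group would give the anion on S1 no stabilising effect. It reasoned that the ring carbon next to S5 would have more s character in its exocyclic bond than an ordinary alkyl carbon. The cyclopropyl group was thought to be modestly electron-withdrawing relative to methyl and should stabilise the charge on S5 slightly better than methyl would stabilise the charge on S1. The thiolate on the ring should then be the slightly better leaving group, and the exchange should run downhill. The forecaster expected the two sides to lie close in energy since both anions would be alkyl thiolates and the product an ordinary dialkyl disulfide.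

For the barrier, the forecaster pictured S2 as a large, polarisable centre with only a methyl group beside it. The cyclopropyl ring on the leaving side was thought to be small as well. The forecaster reasoned that the continuum solvent would stabilise the separated anion more than the charge-delocalised saddle point. That effect should raise the barrier somewhat above a gas-phase picture.

What follows is electronic energy at ωB97M-V/def2-TZVP on geometries from B3LYP-D3(BJ)/ma-def2-SVP (with p functions on hydrogen) in a conductor-like polarizable continuum model of water wherever nothing else is named, with each barrier counted from the separated molecules; the geometries were optimised in that medium too.

The height of the saddle point comes first. The calculation finds a barrier in electronic energy above the separated molecules at ωB97M-V/def2-TZVP//B3LYP-D3(BJ)/ma-def2-SVP (with p functions on hydrogen) in a conductor-like polarizable continuum model of water that comes to 8.9 kcal/mol. The blind forecast of 12.0 kcal/mol for the barrier in electronic energy above the separated molecules at ωB97M-V/def2-TZVP//B3LYP-D3(BJ)/ma-def2-SVP (with p functions on hydrogen) in a conductor-like polarizable continuum model of water lies 3.1 kcal/mol over the calculated value.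

How far does that barrier depend on the method? Keeping the structures of the saddle point and of the minima on both sides as B3LYP-D3(BJ)/ma-def2-SVP (with p functions on hydrogen) gave them, the barrier in electronic energy above the separated molecules in a conductor-like polarizable continuum model of water is 2.2 kcal/mol at B3LYP-D3(BJ)/ma-def2-SVP (with p functions on hydrogen), 3.4 kcal/mol at B3LYP-D3(BJ)/def2-TZVP, 4.3 kcal/mol at PBE0-D3(BJ)/def2-TZVP, 10.6 kcal/mol at ωB97X-D/def2-TZVP and 8.9 kcal/mol at ωB97M-V/def2-TZVP.

The last question is where the step leads. The step ends with a reaction energy of -2.3 kcal/mol in electronic energy between the minima at the two ends of the path at ωB97M-V/def2-TZVP//B3LYP-D3(BJ)/ma-def2-SVP (with p functions on hydrogen) in a conductor-like polarizable continuum model of water. The same minima show a reaction energy of -1.5 kcal/mol in electronic energy between the minima at the two ends of the path at B3LYP-D3(BJ)/ma-def2-SVP (with p functions on hydrogen) in a conductor-like polarizable continuum model of water. The two sides show a reaction energy of -1.1 kcal/mol in electronic energy between the separate, relaxed molecules of the two sides at ωB97M-V/def2-TZVP//B3LYP-D3(BJ)/ma-def2-SVP (with p functions on hydrogen) in a conductor-like polarizable continuum model of water. The blind forecast of -2.0 kcal/mol for the reaction energy in electronic energy between the separate, relaxed molecules of the two sides at ωB97M-V/def2-TZVP//B3LYP-D3(BJ)/ma-def2-SVP (with p functions on hydrogen) in a conductor-like polarizable continuum model of water lies 0.9 kcal/mol under the calculated value and counts as a hit.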